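`Cl[C:7]1=[CH:8]CC[CH:9]=[CH:4]1.COC(=O)[C:3]#[C:5]C`

Chlorine sits on C7, an inner carbon of the diene, and the diene's ends, C8 and C9, each carry one hydrogen and a ring methylene; on the alkyne, C3 bears the methyl ester group and C5 a methyl group, as the reaction shows: `Cl[C:7]1=[CH:8]CC[CH:9]=[CH:4]1.COC(=O)[C:3]#[C:5]C>>COC(=O)[C:3]1=[C:5](C)[C@H:9]2CC[C@@H:8]1[C:7](Cl)=[CH:4]2`. As drawn, from left to right, this step is a Diels-Alder reaction with an alkyne as the dienophile. Turning an acyl group about its bond to the alkyne carbon can give more than one saddle point, and only one of them is given here, so its barrier is not shown to be the lowest; in a check of twelve reactions of ester and ketone alkynes (b3lyp-d3bj with def2-svp, three starts each, one group turned) two or three were found, the next about as high as the lowest on ten. In `Cl[C:7]1=[CH:8]CC[CH:9]=[CH:4]1`, a six-membered ring, the drawn double bonds are C8-C7 and C4-C9, linked through the single bond C7-C4, and C4 carries one hydrogen. The alkyne `C[C:5]#[C:3]C(=O)OC` has its triple bond between C3 and C5. Two bonds form: C8-C3 and C9-C5. C8-C7 drops to a single bond, C4-C9 drops to a single bond, and C7-C4 rises to a double bond. The product `COC(=O)[C:3]1=[C:5](C)[C@@H:9]2[CH:4]=[C:7](Cl)[C@H:8]1CC2` holds a new six-membered ring of C3, C5, C9, C4, C7 and C8, with a double bond between C3 and C5. Its bridgeheads C8 and C9 are joined by three two-carbon bridges, one of them the two methylene groups. Electronic energies in the gas phase, barriers from the separated molecules; both levels on geometries from B3LYP-D3(BJ)/def2-SVP. At B3LYP/def2-SVP this step's barrier is 25.8 kcal/mol, at B3LYP-D3(BJ)/def2-SVP 14.4 kcal/mol: a move by -11.4 kcal/mol. In its class, 377 steps computed alike, the same change comes to -9.7 kcal/mol in the median and to between -11.3 kcal/mol and -8.0 kcal/mol in eight of ten: this step lies under the lower end of that span. With the median of the class added, the barrier at B3LYP/def2-SVP met the one at B3LYP-D3(BJ)/def2-SVP within 1.7 kcal/mol in eight of ten or more of the counted steps; the same sum and allowance serve for a next step computed alike. Left as they are, this step's two barriers are 11.4 kcal/mol apart; with the median added the sum reads 16.1 kcal/mol and misses by 1.7 kcal/mol: within the allowance; that allowance is the span's longer side from the median: a step can lie beyond the end nearer the median and within the allowance. This step is not among the 377 steps counted.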